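On seeing `C([C@@H]1CC[C@@H]([C@H]2[C@](C(=O)CC2)(C)C1)C)(=C)[C:2]([O-:3])=O.c1cc(ccc1F)[CH2:6][Br:8]>>C([C@H]1C[C@]2(C)C(CC[C@H]2[C@@H](C)CC1)=O)(=C)[C:2]([O:3][CH2:6]c1ccc(cc1)F)=O.[Br-:8]`, the forecaster thought of O3 attacking C6 from the side opposite Br8. In kind, the step is a halide displacement at carbon by a carboxylate. The substrate `C1C[C@H](C[C@]2(C)C(CC[C@H]2[C@H]1C)=O)C(=C)[C:2]([O-:3])=O` bears its formal negative charge on O3 of the carboxylate group, and the fluorobenzyl bromide `Fc1ccc(cc1)[CH2:6][Br:8]` holds Br8 on the benzylic carbon C6. O3-C6 forms and C6-Br8 breaks. The products are the ester `[C@]12(C)C(CC[C@H]2[C@@H](C)CC[C@H](C1)C(C(OCc1ccc(F)cc1)=O)=C)=O` and bromide `[Br-]`.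

The forecaster reasoned that the localised charge on the carboxylate would make a strong nucleophile. It argued that the ring would help by conjugating with the p-like orbital developing at C6. The forecaster judged that a primary benzylic carbon would be open to attack. Against this, a delocalised carboxylate should be a fairly weak nucleophile next to an alkoxide. The transition state should also lose some stabilising contacts. The forecaster expected the para fluorine to have a small effect, and it assumed that the remote skeleton and the acrylate unit would play almost no part. Stiffened low modes should add a small free-energy cost. From these effects the forecaster inferred a single figure for the barrier. Charge spreading from a small oxygen site onto a large bromide should make the step release energy. The forecaster reasoned that this would give a somewhat early transition state. It thought that benzylic substitution would nonetheless keep the partial bonds long. The forecaster expected C6-Br8 to be stretched and O3-C6 to be longer than its final length.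

Coordinates and energies were taken from a neural network potential named OrbMol v2. Throughout, the zero is the complex of the two partners, in gas-phase free energy (low modes after Grimme, 298 K, 1 atm), unless said otherwise. The step itself has an 11.9 kcal/mol barrier. The blind forecast of 11.0 kcal/mol for the barrier came out 0.9 kcal/mol too low. The barrier rests on a single starting conformer.

The bonds at the transition state come next. GFN2-xTB provided both the charges and the Wiberg bond orders. The saddle point has O3-C6 with a bond order of 0.30 at the transition state and C6-Br8 with a bond order of 0.49, with C2-O3 with a bond order of 1.37. The same picture shows how charge is shared between the two partners. The substrate has given up charge at the saddle point, and the fluorobenzyl bromide has taken up charge at the saddle point.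

Bond lengths are the final question. The breaking bond appears in the calculation as C6-Br8 measuring 1.99 Å at the reactant end of the path and C6-Br8 measuring 2.44 Å at the saddle point. The guess of 2.35 Å for C6-Br8 turned out 0.09 Å too short. The forming bond appears as O3-C6 measuring 1.45 Å at the product end and O3-C6 measuring 2.07 Å in the transition state. The guess of 2.08 Å for O3-C6 was 0.01 Å too long. The potential mimics ωB97M-V in def2-TZVPD.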